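Which bonds have to be made and broken in `N#CC[C:8]1=[CH:3][C@H:7](c2ccccc2)[S:6](=O)(=O)[CH2:9]1>>N#CC[C:8](/[CH:3]=[CH:7]/c1ccccc1)=[CH2:9].O=[S:6]=O`?

C7-S6 and C9-S6 are the two bonds that break. As drawn, from left to right, this step is a cheletropic loss of sulfur dioxide from a 3-sulfolene to a diene. The molecule on the left is a five-membered ring of four carbons and one sulfur. Its atoms can be read off in order: S6 is bonded to C7, C7 to C3, C3 to C8 through the ring's double bond, C8 to C9, and C9 back to S6. S6 also carries two oxygens, each drawn with a double bond. C7 bears a phenyl group and one hydrogen and is drawn as a stereocentre. C3 bears one hydrogen. C8 bears a cyanomethyl group, whose methylene links the ring to the cyano group. C9 is a methylene with two hydrogens.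

On the right stand two molecules. One is sulfur dioxide, with S6 between its two oxygens and bonded to no carbon. The other is an open chain, the diene, running C9, C8, C3, C7 and ending in the phenyl group. On this side C7-C3 rises to a double bond, and C8-C9 rises to a double bond. C3-C8 drops to a single bond, and it joins the two double bonds of the diene. The double bond between C3 and C7 is drawn trans, with C8 and the phenyl group on opposite sides. The stereocentre at C7 is gone on this side, and C9 stands at the end of the diene as a terminal methylene.

The energies are electronic, in the gas phase; each reaction energy is taken between the separate, relaxed molecules of the two sides; both levels are run on one set of geometries, from B3LYP-D3(BJ)/def2-SVP. This step's reaction energy reads 11.3 kcal/mol at M06-2X/def2-TZVP and 13.3 kcal/mol at ωB97M-V/def2-TZVP: the reaction energy shifts by +2.0 kcal/mol. Over 493 counted steps of this class, shifts run from +0.4 kcal/mol to +1.5 kcal/mol in eight cases of ten, with a median of +0.8 kcal/mol; this step is among those counted and lies over that span. For a further step of this class, the reaction energy at ωB97M-V/def2-TZVP is estimated as the one at M06-2X/def2-TZVP plus 0.8 kcal/mol, give or take 0.7 kcal/mol, that span's farthest reach from its median; the margin tells how well the one level can stand in for the other in this class, not how accurate either is. Applied to this step, the rule turns 11.3 kcal/mol into 12.1 kcal/mol (plus 0.8 kcal/mol), against 13.3 kcal/mol at ωB97M-V/def2-TZVP; the two values lie 1.2 kcal/mol apart, outside the margin.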